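`C[C@:2]1([CH:6]=O)[CH:1]=[CH:3][CH:4]=[C:7]1c1ccccn1`

A methyl group and a formyl group share one carbon of the reactant, C2, and its ring neighbours are C1, which bears hydrogen, and C7, which bears the pyridyl group. The ring has five members, all of them carbon. The formyl carbon is C6, and C2 is the one saturated atom of the ring, with C1-C3 and C4-C7 drawn as its double bonds. The reaction as drawn is `C[C@:2]1([CH:6]=O)[CH:1]=[CH:3][CH:4]=[C:7]1c1ccccn1>>C[C:2]1=[C:7](c2ccccn2)[CH:4]=[CH:3][C@@H:1]1[CH:6]=O`. As drawn, from left to right, this step is a [1,5]-sigmatropic shift of an acyl group around a cyclopentadiene ring.

Reading the two sides against each other, C6-C2 breaks and C6-C1 forms. The methyl group stays on C2 and the pyridyl group stays on C7. Within the ring, C1-C3 drops to a single bond, C4-C7 drops to a single bond, C2-C7 rises to a double bond and C3-C4 rises to a double bond.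

From these structures one would expect C6 to bridge C2 and C1 in a three-center arrangement. The forecaster reasoned that the empty pi orbital of the carbonyl would accept electron density from the ring fragment. The forecaster concluded that this orbital interaction would keep the barrier low. The forecaster pictured a transition state with C6 roughly equidistant from C1 and C2, and such a state would be central. The forecaster reasoned that C6-C2 and C6-C1 would change at the same time. The forecaster argued that a slide of one group between neighbours would run in a single stage.

Here the level is B3LYP-D3(BJ)/def2-SVP in the gas phase, energies are told in electronic energy and a barrier is measured from the minimum at the reactant end of the path, save where something else is named. Throughout, by bond order is meant the Wiberg bond order in the IAO basis.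

In how many stages do the bonds change along the path? The blind forecast that the path would run in one stage holds: along the path the bonds change in one stage. Where does the transition state lie? The transition state comes at 44% of the stretch of the path in which the bonds change. The blind forecast that the transition state would be central holds: judged by how far the bond changes have come at the transition state, 52% on average (under 40% early, over 60% late), the transition state is central; the per cent of the stretch says where it lies on the way, which is another measure.

How high does that transition state stand? The calculation gives a barrier that comes to 16.4 kcal/mol above the minimum at the reactant end of the path, in electronic energy at ωB97M-V/def2-TZVP//B3LYP-D3(BJ)/def2-SVP in the gas phase. Beside it stands a barrier that comes to 15.9 kcal/mol above the minimum at the reactant end of the path, in electronic energy at B3LYP-D3(BJ)/def2-SVP in the gas phase. The blind forecast of 19.0 kcal/mol for the barrier in electronic energy above the minimum at the reactant end of the path at B3LYP-D3(BJ)/def2-SVP in the gas phase came out 3.1 kcal/mol too high.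

Do the two bonds at C6 change one after the other, or side by side? The blind forecast that the two bonds would change together along the path holds: along the path C6-C2 and C6-C1 change together. For each bond on its own, C6-C2 is half changed at 42% of the stretch of the path in which the bonds change, and C6-C1 is half changed at 45% of that stretch.

Turning to C6 and its two ring neighbours, 50% of the way along the stretch of the path in which the bonds change, the electronic energy at B3LYP-D3(BJ)/def2-SVP in the gas phase lies 14.6 kcal/mol above the minimum at the reactant end of the path; C6-C1 measures 1.76 Å (bond order 0.61), C6-C2 measures 1.96 Å (0.30). For C6-C1 and C6-C2 once more, 99% of the way along that stretch, the energy lies at 4.8 kcal/mol; C6-C1 measures 1.56 Å (bond order 0.88), C6-C2 measures 2.27 Å (0.08).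

From the point at 99% of that stretch the energy has 3.0 kcal/mol yet to fall to the minimum at the product end of the path. The step has a 1.8 kcal/mol reaction energy between the minima at the two ends of the path, in electronic energy at B3LYP-D3(BJ)/def2-SVP in the gas phase.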